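What changes, atom by atom, when this alkyne meets this borane? Look at what sits on the reacting atoms in the drawing: `CO[C:5]#[CH:8].c1ccc2c(c1)O[BH:9]O2>>CO/[CH:5]=[CH:8]/[B:9]1Oc2ccccc2O1`. As drawn, from left to right, this step is a hydroboration of an alkyne by a free monomeric borane, boron and hydrogen adding to one side over four centres.

The alkyne `CO[C:5]#[CH:8]` has two carbons joined by a triple bond, C5 and C8. C5 carries a methoxy group through its oxygen, and C8 carries a single hydrogen, which makes it the terminal carbon. In the borane `c1ccc2c(c1)O[BH:9]O2`, the boron B9 stands in a five-membered ring with two oxygens, and those two oxygens sit on neighbouring carbons of a benzene ring. B9 carries H9 as its third substituent. Neither molecule bears a formal charge.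

Now read across the arrow. The bond C8-B9 forms, joining the terminal carbon to boron. B9-H9 breaks, and the new bond C5-H9 forms at the carbon with the methoxy group. C8-C5, a triple bond in the alkyne, is a double bond in `CO/[CH:5]=[CH:8]/[B:9]1Oc2ccccc2O1`. In that product C5 bears the methoxy group and the former H9, C8 bears its own hydrogen and the boron ring, and the methoxy oxygen and B9 are drawn trans across the double bond.

One level throughout, B3LYP-D3(BJ)/def2-SVP, geometries and harmonic frequencies included; 298.15 K, ideal gases at 1 atm each; in this class two molecules meet at the saddle point; each barrier is taken from the separated molecules. A free energy of activation holds more than the electronic barrier: the changes in zero-point energy and thermal enthalpy, and the entropy change times minus the temperature. In electronic energy the barrier is 19.5 kcal/mol, in free energy 30.7 kcal/mol: this step's correction comes to +11.2 kcal/mol. By itself the entropy term is +11.7 kcal/mol: two molecules that moved freely are one unit at the saddle point, and that motion is now vibration. In the 76 steps counted for this class the median correction is +13.5 kcal/mol, four in five from +10.9 kcal/mol to +14.5 kcal/mol; this step's correction lies inside that range. An estimate for a further step of the class: its electronic barrier and 13.5 kcal/mol on top, give or take 2.6 kcal/mol; at least four counted steps in five bear that out. The rule's answer for this step is 33.0 kcal/mol, the calculated barrier 30.7 kcal/mol; they part by 2.3 kcal/mol: inside the margin.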